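`[H]/N=[C:4](\[O:2]/[CH:5]=C\C)[NH2:1]`

Carbon C4 of the reactant carries three groups as drawn: the amino nitrogen N1, an imino group and the oxygen O2, and O2 links C4 to C5, an alkene carbon with one hydrogen whose partner in the double bond bears a methyl group: `[H]/N=[C:4](\[O:2]/[CH:5]=C\C)[NH2:1]>>C/C=[CH:5]\[NH2:1].N=[C:4]=[O:2]`. In this step a carbon-nitrogen bond forms, a carbon-nitrogen bond breaks, a carbon-oxygen bond breaks and a carbon-oxygen single bond becomes a double bond; the steps of its class, steps that start from one molecule, taken from two public data sets and computed anew, all share this pattern of bonds between the same elements. Of a structure only the changing bonds, and which of them have an atom in common, decide on membership; 10 non-hydrogen atoms is the largest member's size. The reactant is one neutral molecule, an isourea whose oxygen O2 bears a propenyl group, and N1 carries two hydrogens. The products are two neutral molecules, an enamine and isocyanic acid. The new bond N1-C5 forms between the amino nitrogen and the alkene carbon that holds O2. C5-O2 breaks, and the propenyl group parts from the oxygen. C4-N1 breaks, and the amino group parts from the carbon that held it. C4-O2 rises to a double bond. At the saddle point the reacting atoms N1, C4, O2 and C5 form a ring of four atoms. In the enamine C5 now bears the amino group where O2 stood, and in isocyanic acid C4 now has two neighbours, O2 and the imino nitrogen, each joined to it by a double bond. Electronic energies in the gas phase, barriers from the minimum at the reactant end of the path; both levels on geometries from B3LYP-D3(BJ)/def2-SVP. This step's barrier reads 60.0 kcal/mol at B3LYP/def2-SVP and 59.0 kcal/mol at B3LYP-D3(BJ)/def2-SVP, a move by -1.0 kcal/mol. That move has a median of -0.9 kcal/mol in its class (128 steps computed alike) and runs from -2.0 kcal/mol to -0.4 kcal/mol in eight of ten: this step lies inside that span. Here the allowance outweighs the class's median move, -0.9 kcal/mol; what carries over to a next step computed alike is the barrier at B3LYP/def2-SVP plus the class's median, with an allowance of 1.1 kcal/mol, as an estimate of the barrier at B3LYP-D3(BJ)/def2-SVP: in the class itself that held for eight of ten or more of the steps. With nothing added this step's barriers at B3LYP/def2-SVP and at B3LYP-D3(BJ)/def2-SVP lie 1.0 kcal/mol apart; with the median added the sum reads 59.1 kcal/mol and misses by 0.1 kcal/mol: within the allowance. This step belongs to the 128 steps counted.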